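A: Start from the step as drawn: `FC(F)(F)[C:2]1=[CH:6][C@H:9]2O[C@@H:5]1[CH:1]=[CH:8]2>>FC(F)(F)[c:2]1[cH:6][cH:9]o[cH:5]1.[CH:8]#[CH:1]`. The forecaster thought of an oxygen-bridged bicycle coming apart in a single event.

B: Read the drawing for me, atom by atom.

A: C5 and C9 are the bridgeheads, joined through the oxygen. C5 holds C1, C9 holds C8, and C1 and C8 share a double bond. On the other side C2 and C6 share a double bond, and the trifluoromethyl group sits on C2, the neighbour of C5.

B: And what kind of step is this?

A: The step drawn here, read from left to right, is a retro-Diels-Alder loss of an alkyne from a 7-oxanorbornadiene to a furan.

B: Which bonds have to go?

A: C9-C8 and C5-C1 break. The two-carbon bridge of C1 and C8 is the part that leaves, and the oxygen stays in the ring. C9-C6 and C2-C5 gain double-bond character, C6-C2 drops to a single bond, and C1-C8 rises to a triple bond. What remains is the furan `FC(F)(F)c1ccoc1`, and the alkyne `C#C` departs.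

B: What height did the forecaster look for?

A: The forecaster reasoned that gaining the furan ring should make the step favourable. It reasoned that this gain and a weak bridge should bring the barrier under that of the all-carbon analogue.

B: And the transition state?

A: The forecaster concluded that a favourable step should reach its transition state early. It expected the breaking bonds to be stretched only in part, measured against a product in which they would be gone.

B: What about the two bonds one by one?

A: The forecaster reasoned that both should stretch to roughly the same extent. It expected the trifluoromethyl group on C2 to polarize the transition state slightly. C5-C1 should therefore stay a little shorter than C9-C8. The gap should be small, with the group one atom removed from the breaking bond.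

B: Now the calculation. What are its terms?

A: The level is ωB97M-V/def2-TZVP//B3LYP-D3(BJ)/def2-SVP in the gas phase and the energies are given in electronic energy, unless something else is named; a barrier is counted from the reactant at its lowest located minimum.

B: How do the two ends of the step compare?

A: The step carries a reaction energy in electronic energy between the separate, relaxed molecules of the two sides at ωB97M-V/def2-TZVP//B3LYP-D3(BJ)/def2-SVP in the gas phase that comes to 15.5 kcal/mol. That is uphill, so the guess of a favourable step does not hold in electronic energy at this level.

B: And the climb to the saddle point?

A: The climb comes out as a 41.9 kcal/mol barrier in electronic energy above the reactant at its lowest located minimum at ωB97M-V/def2-TZVP//B3LYP-D3(BJ)/def2-SVP in the gas phase. The blind forecast of 33.0 kcal/mol for the barrier in electronic energy above the reactant at its lowest located minimum at ωB97M-V/def2-TZVP//B3LYP-D3(BJ)/def2-SVP in the gas phase lies 8.9 kcal/mol under the calculated value. The path runs in one stage.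

B: Take C9-C8 for a start.

A: The calculation has C9-C8 measuring 1.55 Å at the reactant end of the path, then C9-C8 measuring 2.19 Å at the transition state. The forecast of 2.21 Å for C9-C8 is 0.02 Å longer than the calculated value and counts as a hit.

B: And C5-C1?

A: The path shows C5-C1 measuring 1.55 Å at the reactant end of the path, then C5-C1 measuring 2.11 Å at the transition state. The forecast of 2.17 Å for C5-C1 is 0.06 Å longer than the calculated value and counts as a hit. Side by side, C9-C8 at the transition state, 2.19 Å, is longer than C5-C1, 2.11 Å.

B: Lengths are one measure. What is the other?

A: The bonding itself. By bond order is meant the Wiberg bond order in the IAO basis, by charge the IAO charge, at B3LYP-D3(BJ)/def2-SVP.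

B: How far have the breaking bonds come?

A: The saddle point has a C9-C8 bond order of 0.38 at the transition state and a C5-C1 bond order of 0.41. C9-C8 stands at 61% of its change in bond order, and C5-C1 stands at 58% of its change in bond order. The two breaking bonds have made 59% of their change in bond order on average. The pair shows a synchronicity of 0.97 at the transition state.

B: And the bonds that stay?

A: In the ring there is a C9-C6 bond order of 1.32 at the transition state, a C2-C5 bond order of 1.26 and a C6-C2 bond order of 1.51. The departing pair has a C1-C8 bond order of 2.49.

B: Where, then, does the saddle point lie?

A: The blind forecast that the transition state would be early does not hold: the saddle point is central.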